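`[H]/N=[C:3](\[NH:9][C:4]#N)[NH:5]C`

On C3 of the reactant `[H]/N=[C:3](/[NH:5]C)[NH:9][C:4]#N` sit three nitrogens: N5 with a methyl group and one hydrogen, N9 with a cyano group and one hydrogen, and an unlabelled imine nitrogen with one hydrogen, double-bonded to C3. The step as drawn is `[H]/N=[C:3](\[NH:9][C:4]#N)[NH:5]C>>C[NH:5][C:4]#N.N=[C:3]=[NH:9]`. The bonds that change in this step: a carbon-nitrogen bond forms, two carbon-nitrogen bonds break and a carbon-nitrogen single bond becomes a double bond; the members of its class, steps that start from one molecule, drawn from a public data set and recomputed here, share this pattern. Of a structure only the changing bonds, and which of them have an atom in common, decide on membership; 10 non-hydrogen atoms is the largest member's size. The reactant is a cyanoguanidine, and C4, the carbon of its cyano group, has a triple bond to a terminal nitrogen. In the reactant the path from N5 to C4 runs through C3 and N9. The cyano group moves from one nitrogen to the other: N9-C4 breaks and N5-C4 forms. In the same step N5-C3 breaks, which separates the methylamino nitrogen from C3, and N9-C3 rises to a double bond. At the saddle point N5, C4, N9 and C3 form a ring of four atoms. One molecule gives two. One product, `C[NH:5][C:4]#N`, is methylcyanamide, in which N5 now bears the methyl group, one hydrogen and C4. The other, `N=[C:3]=[NH:9]`, is carbodiimide, with C3 now bearing no group beyond its two nitrogens, each joined to it by a double bond. Both barriers are electronic energies in the gas phase, counted from the minimum at the reactant end of the path, on geometries from B3LYP-D3(BJ)/def2-SVP. From B3LYP/def2-SVP to B3LYP-D3(BJ)/def2-SVP this step's barrier goes from 56.9 kcal/mol to 56.3 kcal/mol: by -0.6 kcal/mol. Over 162 steps of the class, computed alike, that change has a median of -0.7 kcal/mol; its middle eight tenths run from -1.6 kcal/mol to +0.2 kcal/mol: this step lies inside that span. The class's median move, -0.7 kcal/mol, is smaller than the allowance, so it is the allowance that counts; the barrier at B3LYP-D3(BJ)/def2-SVP of a next step computed alike is estimated by its barrier at B3LYP/def2-SVP with the class's median added, give or take 0.9 kcal/mol: of the steps counted, eight of ten or more bear that out. Taken as it is, this step's barrier at B3LYP/def2-SVP misses the one at B3LYP-D3(BJ)/def2-SVP by 0.6 kcal/mol; once the median is added the distance is 0.1 kcal/mol (the sum: 56.2 kcal/mol): within the allowance. This step belongs to the 162 steps counted.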